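`C1CC1[NH2+:1][BH3-:7].O=[C:4]=[O:5]`

Right, the structures first. The amine borane carries a cyclopropyl group, a ring of three carbons. That group sits on N1. N1 also carries two hydrogens, and one of them is H1. Its fourth bond goes to B7, which carries three hydrogens, one of them H7. N1 has the formal plus charge and B7 has the formal minus charge. The partner is carbon dioxide, with C4 double-bonded to O5 and to a second oxygen. I write the step down: `C1CC1[NH2+:1][BH3-:7].O=[C:4]=[O:5]>>C1CC1[NH:1][BH2:7].O=[CH:4][OH:5]`. The step drawn here, read from left to right, is a transfer of two hydrogens from an amine borane to carbon dioxide.

Now I read off what must change. H7 goes from B7 to C4. H1 goes from N1 to O5. So H1-O5 and H7-C4 form, and H1-N1 and B7-H7 break. That makes two bonds forming and two breaking. C4-O5 drops to a single bond. On the right side, B7 stays joined to N1. B7 keeps two hydrogens and N1 keeps one, and neither atom has a formal charge any more. The other product is formic acid, with the former H7 on C4 and the former H1 on O5.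

I fix my terms. By bond order is meant the Wiberg bond order in the IAO basis. Unless something else is named, an energy here is an electronic energy at B3LYP-D3(BJ)/def2-SVP in the gas phase, and a barrier is counted from the complex of the two partners.

I follow the path from the reactant end. Where does the transition state lie? The transition state comes at 51% of the stretch of the path in which the bonds change. How far have the bond changes come there? Judged by how far the bond changes have come, the transition state is central. The path runs in one stage.

Next I look at H7 and H1 and the four bonds that involve them. At 50% of the stretch of the path in which the bonds change the electronic energy at B3LYP-D3(BJ)/def2-SVP in the gas phase is 21.1 kcal/mol above the complex of the two partners, with H1-O5 at 1.30 Å (bond order 0.35), H7-C4 at 1.26 Å (0.56), H1-N1 at 1.20 Å (0.53), B7-H7 at 1.50 Å (0.36).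

How high is the barrier? The climb comes out as a barrier of 21.1 kcal/mol in electronic energy above the complex of the two partners at B3LYP-D3(BJ)/def2-SVP in the gas phase. Right beside it stands a barrier of 26.7 kcal/mol in electronic energy above the complex of the two partners at ωB97M-V/def2-TZVP//B3LYP-D3(BJ)/def2-SVP in the gas phase.

How does H1-N1 stand against B7-H7 at the transition state? At the transition state, H1-N1 is less advanced than B7-H7. And H1-N1 against H7-C4? At the transition state, H7-C4 is further along than H1-N1. What about the two bonds at H1? H1-O5 and H1-N1 are about equally far along at the transition state. And the two bonds at H7? At the transition state, B7-H7 and H7-C4 are about equally far along.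

Now I look at O5 and C4. At 99% of the stretch of the path in which the bonds change the electronic energy at B3LYP-D3(BJ)/def2-SVP in the gas phase is 8.4 kcal/mol above the complex of the two partners, with H1-O5 at 0.98 Å (bond order 0.76), H7-C4 at 1.12 Å (0.84), H1-N1 at 1.84 Å (0.09), B7-H7 at 1.95 Å (0.07). At 99% of that stretch the path is not yet at its end: the energy there lies 5.5 kcal/mol above the minimum at the product end of the path. The step has a reaction energy of 2.9 kcal/mol in electronic energy between the minima at the two ends of the path at B3LYP-D3(BJ)/def2-SVP in the gas phase.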